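The bond that has to break in `CO[C@@H:3]1[C:5](=O)[CH:8]=[C:4]1c1ccc(C(C)=O)cc1>>CO/[CH:3]=[C:4](\c1ccc(C(C)=O)cc1)[CH:8]=[C:5]=O` is C5-C3, the link between the carbonyl carbon and the neighbouring ring carbon that bears the methoxy group. As drawn, from left to right, this step is an electrocyclic ring opening of a cyclobutenone to a vinylketene. The reactant `CO[C@@H:3]1[C:5](=O)[CH:8]=[C:4]1c1ccc(C(C)=O)cc1` is a four-membered carbocycle whose ring atoms run C3, C5, C8, C4, with a double bond between C8 and C4 and a carbonyl group at C5. C3 is a stereocentre and carries the methoxy group and one hydrogen. C8 carries one hydrogen. C4 carries a phenyl ring, and that ring bears an acetyl group in the para position. The drawing has no bond to make between atoms that start apart. The product `CO/[CH:3]=[C:4](/[CH:8]=[C:5]=O)c1ccc(C(C)=O)cc1` is an open chain that runs C3, C4, C8, C5 and ends in the oxygen on C5. In this chain, C4-C3 rises to a double bond, C8-C4 drops to a single bond, and C5-C8 rises to a double bond. C5 ends up as the central carbon of the ketene unit, doubly bonded to both C8 and its oxygen. The double bond between C3 and C4 is drawn with the methoxy group trans to C8, which places that group cis to the aryl ring. Each barrier stands above the reactant at its lowest located minimum; no structure was relaxed in a solvent model: each such model acts on the gas-phase geometries as they are; all barriers rest on electronic energies from B3LYP-D3(BJ)/def2-SVP. The barrier of this step is 21.8 kcal/mol in the gas phase, 22.6 kcal/mol in a conductor-like polarizable continuum model of acetonitrile, and the shift is +0.8 kcal/mol. Across the 919 steps counted in this class, the barrier shifts by a median of +1.4 kcal/mol, in eight of ten steps by +0.4 kcal/mol to +2.1 kcal/mol; this step belongs to those counted and lies within that span. Should a further step of the class come up, the estimate of the barrier in the conductor-like model of acetonitrile is the value in the gas phase plus 1.4 kcal/mol, plus or minus 1.0 kcal/mol (so far does the span reach from its median); the margin takes up the spread of the shift: how near a continuum model comes to a real solvent is another matter; the margin of this class is larger than half of its median shift (1.0 kcal/mol against 1.4 kcal/mol): in eight of ten counted steps the barrier shifts the same way, by +0.4 kcal/mol at one end and +2.1 kcal/mol at the other. On the present step 21.8 kcal/mol plus 1.4 kcal/mol comes out at 23.2 kcal/mol; the barrier computed in the conductor-like model of acetonitrile is 22.6 kcal/mol; the two lie 0.6 kcal/mol apart, inside the margin; had nothing been added, 0.8 kcal/mol would lie between the two.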